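`C/[N:6]=[CH:5]/[CH:4]=[CH:8]\[O:1][C:9](=O)c1ccc(Br)cc1>>C[N:6](/[CH:5]=[CH:4]\[CH:8]=[O:1])[C:9](=O)c1ccc(Br)cc1`

`C[Si](C)(C)C[C:9](=O)[O:1]/[CH:8]=[CH:4]\[CH:5]=[N:6]\C>>C[Si](C)(C)C[C:9](=O)[N:6](C)/[CH:5]=[CH:4]\[CH:8]=[O:1]`

The two reactions drawn here belong to one class: read from left to right, each is a 1,5-shift of an acyl group from oxygen to nitrogen.

The 4-bromophenyl member and the (trimethylsilyl)methyl member differ in a single place: the group on C9. In the 4-bromophenyl member, that group is a benzene ring joined to C9 through one ring carbon, with bromine on the para ring carbon. In the (trimethylsilyl)methyl member, it is a methylene carbon joined to C9 and to a silicon atom bearing three methyl groups. Each reactant is an enol ester built on the chain C8, C4, C5. O1 stands on C8, and C5 is the carbon of an imine whose nitrogen, N6, bears a methyl group. O1 is acylated by C9, which also carries a doubly bonded oxygen.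

In both reactions, N6-C9 forms and O1-C9 breaks. Within the chain, N6-C5 drops to a single bond, C5-C4 rises to a double bond, C4-C8 drops to a single bond, and C8-O1 rises to a double bond. C9 is the atom that gains one bond and loses another, and the varied group sits directly on it. Each product is a tertiary amide in which N6 bears the methyl group, C9 and C5, and C8 is the carbon of an aldehyde at the end of the chain.

No structure is optimised anew in the solvent model: the geometries are the gas-phase ones; all barriers here are electronic energies from one level, B3LYP-D3(BJ)/def2-SVP; the two barriers have the same kind of zero: the reactant at its lowest located minimum; two barriers that lie 1.0 kcal/mol or less apart count as too close to call.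

The barriers in the gas phase are 12.6 kcal/mol for the 4-bromophenyl member and 13.7 kcal/mol for the (trimethylsilyl)methyl member; between the two lies a gap of 1.1 kcal/mol, the 4-bromophenyl member being the lower.

For the 4-bromophenyl member the barrier in a conductor-like polarizable continuum model of acetonitrile is 9.9 kcal/mol, for the (trimethylsilyl)methyl member it is 12.6 kcal/mol; the gap is 2.7 kcal/mol, and the lower barrier is the 4-bromophenyl member's.

The 4-bromophenyl member's barrier moves by -2.7 kcal/mol from the gas phase to the conductor-like model of acetonitrile, the (trimethylsilyl)methyl member's by -1.1 kcal/mol: the gap (the (trimethylsilyl)methyl member's barrier less the 4-bromophenyl member's) goes from +1.1 kcal/mol to +2.7 kcal/mol and so moves by 1.6 kcal/mol.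

Across 151 counted pairs of 137 reactions in this class, the sizes of the moves have these medians: 1.1 kcal/mol for a barrier, 0.7 kcal/mol for a gap; for eight of ten gaps the move is 1.5 kcal/mol or less; taken over the 92 pairs whose gap is called in the gas phase: the same order in the conductor-like model of acetonitrile in 83, the other order in none, too close to call in 9; this pair is among those counted.

Where a further pair of the class comes in, the gap in the gas phase stands for the gap in the conductor-like model of acetonitrile, give or take 1.5 kcal/mol in eight cases of ten; the barriers themselves move somewhat further: 1.1 kcal/mol in the median against 0.7 kcal/mol, less than twice as far; none of these numbers says how accurate the continuum model is.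

The gap of this pair moves by 1.6 kcal/mol, which lies beyond the 1.5 kcal/mol that covers eight cases of ten; and the order stands: the lower barrier is the 4-bromophenyl member's in the gas phase and in the conductor-like model of acetonitrile.

How often such an estimate holds was counted on some computed cases of the class; for further cases it may hold less often.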